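`FC(F)(F)/[CH:1]=[CH:9]/[CH:5]=[O:6].CCS[CH:4]=[CH2:7]`

Let us start at the board with what hangs on which atom. The trifluoromethyl group sits on C1, the aldehyde oxygen O6 sits on C5, C9 stands between C1 and C5, the ethylthio group sits on C4 through its sulfur, and C7 is a bare methylene end. Written out, the step is `FC(F)(F)/[CH:1]=[CH:9]/[CH:5]=[O:6].CCS[CH:4]=[CH2:7]>>CCS[C@@H:4]1[O:6][CH:5]=[CH:9][C@@H:1](C(F)(F)F)[CH2:7]1`. Two bonds form, C1-C7 and O6-C4. C1-C9 drops to a single bond, C9-C5 rises to a double bond, C5-O6 drops to a single bond, and C7-C4 drops to a single bond. The drawn product has a six-membered ring with one oxygen in it. The transition state we are looking at is the exo one, and its reacting atoms form a ring of six.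

The step drawn here, read from left to right, is a hetero-Diels-Alder reaction of a heterodiene with an alkene.

What should we expect from these structures alone? The forecaster reasoned that the trifluoromethyl group and the carbonyl would pull electron density out of the four atoms C1, C9, C5 and O6. Sulfur should donate into its own double bond and make C7 the nucleophilic end. C1 would then be the natural electrophilic partner for C7. The forecaster expected C1-C7 to run ahead along the path and O6-C4 to lag. It reasoned that both bonds would form through a single transition state with no intermediate. The forecaster guessed its barrier from a dienophile that should be only moderately activated. It concluded that this weak activation and a strongly exothermic ring closure would put the transition state before the midpoint and make it early.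

Now to the calculation. Energies are given in electronic energy at B3LYP-D3(BJ)/def2-SVP in the gas phase and a barrier is counted from the complex of the two partners, unless something else is named. The charges are IAO charges and the bond orders are of Wiberg's kind, in the IAO basis.

We keep our eyes on C1-C7 and O6-C4 as we walk the path from the reactant end: 26% of the way along the stretch of the path in which the bonds change, the electronic energy at B3LYP-D3(BJ)/def2-SVP in the gas phase lies 13.1 kcal/mol above the complex of the two partners; C1-C7 measures 2.19 Å (bond order 0.28), O6-C4 measures 2.57 Å (0.08).

Where does the transition state lie? The transition state is reached at 38% of the stretch of the path in which the bonds change. The blind forecast that the transition state would be early holds: early or late is judged here by the bond orders: on average the two forming bonds have come 33% of their way at the transition state (early under 40%, late over 60%), which makes it early; the place on the way, in per cent of the stretch, is a second measure.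

How high is that pass? We find a barrier that comes to 20.4 kcal/mol in electronic energy above the complex of the two partners at ωB97M-V/def2-TZVP//B3LYP-D3(BJ)/def2-SVP in the gas phase. Right beside it stands a barrier that comes to 15.2 kcal/mol in electronic energy above the complex of the two partners at B3LYP-D3(BJ)/def2-SVP in the gas phase. The blind forecast of 14.0 kcal/mol for the barrier in electronic energy above the complex of the two partners at B3LYP-D3(BJ)/def2-SVP in the gas phase lies 1.2 kcal/mol under the calculated value and counts as a hit.

Do the two bonds change together or one after the other? The blind forecast that C1-C7 would change before O6-C4 along the path holds: along the path C1-C7 changes before O6-C4. On the board we mark both places: C1-C7 reaches half of its change at 38% of the stretch of the path in which the bonds change, and O6-C4 reaches half of its change at 69% of that stretch. The blind forecast that the path would run in one stage holds: the path runs in one stage.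

Next we look again at O6-C4 and C1-C7 on the board: 97% of the way along the stretch of the path in which the bonds change, the electronic energy at B3LYP-D3(BJ)/def2-SVP in the gas phase lies 14.8 kcal/mol below the complex of the two partners; C1-C7 measures 1.54 Å (bond order 0.97), O6-C4 measures 1.58 Å (0.83).

The point at 97% of that stretch is not the path's end: its energy stands 15.3 kcal/mol above the minimum at the product end of the path. The calculation gives a reaction energy of -30.1 kcal/mol in electronic energy between the minima at the two ends of the path at B3LYP-D3(BJ)/def2-SVP in the gas phase.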